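`Fc1ccc([C:5]#[CH:3])cc1.C[BH:9]C`

Notes to self on this one. C5 carries the benzene ring with a fluorine para to it, and C3 is the terminal alkyne carbon with its one hydrogen. On the other partner, B9 carries two methyl groups and H9.

The reaction as drawn: `Fc1ccc([C:5]#[CH:3])cc1.C[BH:9]C>>C[B:9](C)[C:5](c1ccc(F)cc1)=[CH2:3]`. Boron ends up on C5, so C5-B9 forms. H9 moves from boron to C3, so C3-H9 forms and B9-H9 breaks. The link between C5 and C3 is drawn triple on the left and double on the right.

The step drawn here, read from left to right, is a hydroboration of an alkyne by a free monomeric borane, boron and hydrogen adding to one side over four centres.

The forecaster reasoned that the empty orbital on boron would engage the pi cloud of the alkyne. It expected the ring on C5 to stabilise developing positive character at that carbon (a mistaken premise, since boron bonding to C5 puts the positive character on C3), and inferred that the C5-B9 contact should develop ahead of the rest. The forecaster argued that H9 would be delivered to C3 as B9-H9 lengthened. It expected C3-H9 to run ahead of B9-H9, with the hydrogen transfer in progress while B9-H9 was still partly present. The path should run in two stages within one concerted step. C5-B9 would be largely formed with H9 still on boron, and the hydrogen would migrate next. The transition state should be early, with boron already near C5 and the hydrogen only partly moved. Small alkyl groups on boron should make the borane quite reactive toward an alkyne, and the forecaster guessed a barrier from the complex on that count.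

Energies now: unless something else is named, an energy here is an electronic energy at B3LYP-D3(BJ)/def2-SVP in the gas phase, and a barrier is counted from the complex of the two partners. The bond orders are of Wiberg's kind, in the IAO basis.

Start with boron and its two contacts, C5-B9 and B9-H9, and keep an eye on C3-H9. 1% into the stretch of the path in which the bonds change, the electronic energy at B3LYP-D3(BJ)/def2-SVP in the gas phase stands at 3.0 kcal/mol above the complex of the two partners; C5-B9 is 2.38 Å long (bond order 0.15), C3-H9 is 2.34 Å long (0.01), B9-H9 is 1.22 Å long (0.93).

Where does the transition state lie? The transition state comes at 43% of the stretch of the path in which the bonds change. The blind forecast that the transition state would be early holds: the three forming and breaking bonds have made 31% of their change in bond order at the transition state, on average: by that measure (under 40% early, over 60% late) it is early; where it lies on the way, in per cent of the stretch, is another measure. C5-B9 is further along than B9-H9 at the transition state, and at the transition state, C3-H9 is less advanced than C5-B9.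

How high is the climb? The climb comes out as a barrier of 8.6 kcal/mol in electronic energy above the complex of the two partners at ωB97M-V/def2-TZVP//B3LYP-D3(BJ)/def2-SVP in the gas phase. Next to it stands a barrier of 8.2 kcal/mol in electronic energy above the complex of the two partners at B3LYP-D3(BJ)/def2-SVP in the gas phase. The blind forecast of 9.0 kcal/mol for the barrier in electronic energy above the complex of the two partners at B3LYP-D3(BJ)/def2-SVP in the gas phase came out 0.8 kcal/mol too high, which counts as a hit.

Do C3-H9 and B9-H9 change together or one after the other? The blind forecast that C3-H9 would change before B9-H9 along the path stays open: the calculation does not settle it. Bond by bond, C5-B9 is half changed at 43% of the stretch of the path in which the bonds change, B9-H9 is half changed at 54% of that stretch, and C3-H9 is half changed at 57% of that stretch. As for the shape of the whole path, the blind forecast that the path would run in two stages does not hold: the path has a single stage.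

Now the three bonds once more, C5-B9, C3-H9 and B9-H9. 98% into the stretch of the path in which the bonds change, the electronic energy at B3LYP-D3(BJ)/def2-SVP in the gas phase stands at 27.2 kcal/mol below the complex of the two partners; C5-B9 is 1.56 Å long (bond order 0.92), C3-H9 is 1.11 Å long (0.92), B9-H9 is 2.19 Å long (0.03). The point at 98% of that stretch is not the path's end: its energy stands 17.6 kcal/mol above the minimum at the product end of the path. The calculation gives a reaction energy in electronic energy between the minima at the two ends of the path at B3LYP-D3(BJ)/def2-SVP in the gas phase that comes to -44.8 kcal/mol.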